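Five atoms form the ring of reacting atoms at the saddle point of `C[C:1](C)=[S+:9][O-:5].CC/[CH:6]=[CH:4]/C=O>>CC[C@H:6]1[C:1](C)(C)[S:9][O:5][C@@H:4]1C=O`: C1, S9, O5, C4 and C6. The step drawn here, read from left to right, is a 1,3-dipolar cycloaddition of a sulfine (a thiocarbonyl oxide) to an alkene.

What can be read off the drawing alone? C1 carries two methyl groups and is doubly bonded to S9, which bears the positive charge. O5 sits on S9 and bears the negative charge. On the alkene, C6 carries the ethyl group and C4 the aldehyde group. Two bonds form, C1-C6 and O5-C4. C1-S9 drops to a single bond, and C6-C4 drops to a single bond. The drawn product is a five-membered ring of C1, C6, C4, O5 and S9.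

A sceptic asks next where the saddle point comes from. It was optimised, with the minima on both sides, at B3LYP-D3(BJ)/def2-SVP, and every further level named below is a single point on those geometries. Two questions stay open. How high is the barrier at each level? And by how much does each single point stand apart from the level of the geometry?

Energies are given in electronic energy at B3LYP-D3(BJ)/def2-SVP in the gas phase, unless something else is named, and a barrier is counted from the separated molecules. The starting figure is a barrier of 12.3 kcal/mol in electronic energy above the separated molecules at B3LYP-D3(BJ)/def2-SVP in the gas phase. Take the single points one at a time. The first returns a barrier of 23.9 kcal/mol in electronic energy above the separated molecules at B3LYP/6-31G(d)//B3LYP-D3(BJ)/def2-SVP in the gas phase. Next stands a barrier of 23.6 kcal/mol in electronic energy above the separated molecules at B3LYP/def2-SVP//B3LYP-D3(BJ)/def2-SVP in the gas phase. The last brings a barrier of 27.3 kcal/mol in electronic energy above the separated molecules at ωB97X-D/def2-TZVP//B3LYP-D3(BJ)/def2-SVP in the gas phase.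

What separates the two sides of the step at these levels? The level of the geometry yields a reaction energy in electronic energy between the separate, relaxed molecules of the two sides at B3LYP-D3(BJ)/def2-SVP in the gas phase that comes to -32.5 kcal/mol. The first single point yields a reaction energy in electronic energy between the separate, relaxed molecules of the two sides at B3LYP/6-31G(d)//B3LYP-D3(BJ)/def2-SVP in the gas phase that comes to -21.3 kcal/mol. The second yields a reaction energy in electronic energy between the separate, relaxed molecules of the two sides at B3LYP/def2-SVP//B3LYP-D3(BJ)/def2-SVP in the gas phase that comes to -22.2 kcal/mol. The third yields a reaction energy in electronic energy between the separate, relaxed molecules of the two sides at ωB97X-D/def2-TZVP//B3LYP-D3(BJ)/def2-SVP in the gas phase that comes to -21.7 kcal/mol.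

Back to the barrier, and to the size of each shift. For the first single point, set against B3LYP-D3(BJ)/def2-SVP, B3LYP/6-31G(d)//B3LYP-D3(BJ)/def2-SVP raises the barrier, counted from the separated molecules, by 11.6 kcal/mol, both in electronic energy in the gas phase. For the second, set against B3LYP-D3(BJ)/def2-SVP, B3LYP/def2-SVP//B3LYP-D3(BJ)/def2-SVP raises the barrier, counted from the separated molecules, by 11.4 kcal/mol, both in electronic energy in the gas phase. For the third, set against B3LYP-D3(BJ)/def2-SVP, ωB97X-D/def2-TZVP//B3LYP-D3(BJ)/def2-SVP raises the barrier, counted from the separated molecules, by 15.0 kcal/mol, both in electronic energy in the gas phase.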